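`CO[B:5](OC)[CH2:3]/[CH:9]=[CH:6]/Cl.FC(F)C[CH:1]=[O:8]`

The bonds to be made and broken, C6-C1, B5-O8 and C3-B5, can all be read from the reaction as drawn: `CO[B:5](OC)[CH2:3]/[CH:9]=[CH:6]/Cl.FC(F)C[CH:1]=[O:8]>>CO[B:5](OC)[O:8][C@H:1](CC(F)F)[C@@H:6](Cl)[CH:9]=[CH2:3]`. As drawn, from left to right, this step is an allylboration of an aldehyde.

Two molecules stand on the left. One, `CO[B:5]([CH2:3]/[CH:9]=[CH:6]/Cl)OC`, is a dimethyl ester of a boronic acid: the boron atom B5 carries two methoxy groups and is bonded to C3, the methylene carbon of a three-carbon chain. That chain runs from C3 through C9 to C6, with its double bond between C9 and C6 drawn trans and a chlorine atom on C6, the end of the chain remote from boron. The other, `[O:8]=[CH:1]CC(F)F`, is an aldehyde with C1 as its carbonyl carbon, O8 as its carbonyl oxygen and a difluoroethyl group on C1. One molecule stands on the right, `[CH2:3]=[CH:9][C@H:6](Cl)[C@@H:1](CC(F)F)[O:8][B:5](OC)OC`, a borate ester in which B5 carries O8 and two methoxy groups.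

New on the product side is C6-C1, which joins the chlorine-bearing carbon of the boron partner to the carbonyl carbon of the aldehyde. Also new is B5-O8, which ties boron to the aldehyde oxygen. Gone is C3-B5, and C3 now stands in a vinyl group. O8-C1 drops to a single bond. C6-C9 drops to a single bond, and C9-C3 rises to a double bond. The product is drawn with a defined configuration at both C1 and C6, and neither reactant has a stereocentre.

Both reaction energies are taken between the separate, relaxed molecules of the two sides, the reactant side's energy being taken off the product side's; throughout this class two molecules become one; energies, geometries and harmonic frequencies alike come from B3LYP-D3(BJ)/def2-SVP, gas phase. A correction of +3.9 kcal/mol leads from this step's reaction energy of -49.1 kcal/mol in electronic energy to -45.2 kcal/mol with zero-point energy. Zero-point energy is what vibrations hold even at absolute zero; two molecules end as one, so free motion has turned into further vibrations, and the product side holds more zero-point energy. Over 22,029 computed steps of every class in which two molecules become one (up to 28 non-hydrogen atoms), the middle one of the corrections is +4.5 kcal/mol; four in five stay between +3.4 kcal/mol and +5.6 kcal/mol; for a similar step of a class not counted here: add 4.5 kcal/mol to its electronic reaction energy; margin 1.1 kcal/mol. That count is mostly of cycloadditions, though, and a whole class of any kind can lie outside its margin. Within the class, over 98 counted steps, the correction has its median at +4.0 kcal/mol; +3.3 kcal/mol to +4.6 kcal/mol holds four of five; this step lies inside that range. The reaction energy with zero-point energy of a further step of this class is estimated by its electronic reaction energy plus 4.0 kcal/mol, the margin being 0.7 kcal/mol, that range's farthest reach from its median; neither margin says how accurate a reaction energy is at this level: each measures the spread of the correction. On this step the coarser rule gives -44.6 kcal/mol against -45.2 kcal/mol computed: 0.6 kcal/mol apart, inside the coarser rule's margin of 1.1 kcal/mol. The class's rule on this step: -49.1 kcal/mol plus 4.0 kcal/mol gives -45.1 kcal/mol, 0.1 kcal/mol from the computed -45.2 kcal/mol, inside the class's margin of 0.7 kcal/mol; on this step the class's rule is the closer of the two.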